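`COC[C:5]1([C:7](=O)[N:3]=[N+:6]=[N-:8])CC1`

What happens to this azide, and how high is the barrier for it?

Start with what sits on the reacting atoms. C5 is a carbon of a cyclopropane ring, and it carries a methoxymethyl group. The ether oxygen of that group is separated from C5 by one methylene carbon. C5 has four carbon neighbours: the two ring methylene carbons, the methylene carbon of the methoxymethyl group, and C7. C7 is a carbonyl carbon, and on its other side it holds the azide chain, with N3, N6 and N8 in a row. As drawn, N6 bears a formal positive charge and N8 a formal negative charge.

The reaction as drawn is `COC[C:5]1([C:7](=O)[N:3]=[N+:6]=[N-:8])CC1>>COC[C:5]1([N:3]=[C:7]=O)CC1.[N:6]#[N:8]`.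

Now read the two sides of the arrow, atom by atom. On the reactant side C5 is bonded to C7, and on the product side C5 is bonded to N3. N3 gives up N6 and takes C5 in its place, and it ends with bonds to C5 and C7 alone. C7 becomes the carbon of an isocyanate group, doubly bonded to N3 and to its oxygen. N6 and N8 leave as a molecule of dinitrogen. N8 is bonded to N6 alone on both sides of the arrow.

So two bonds break, C5-C7 and N3-N6, and one new bond forms, C5-N3. In the same step C7-N3 rises to a double bond and N6-N8 becomes a triple bond.

The cyclopropane ring stays a three-membered ring on both sides of the arrow. The methoxymethyl group stays on C5, and the oxygen stays on C7. Nothing is added from outside: every atom of the reactant reappears in one of the two products, the isocyanate or dinitrogen. The question now is how high the saddle point stands between this azide and these two products.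

No structure was relaxed in a solvent: each number there rests on single points at the gas-phase geometries and is set against the gas phase; energies are electronic, at B3LYP-D3(BJ)/def2-SVP, the barrier counted from the minimum at the reactant end of the path; 0.5 kcal/mol or less counts as about the same.

The calculation gives a barrier of 39.8 kcal/mol in the gas phase.

In acetonitrile the conductor-like model lowers the barrier by 1.7 kcal/mol and SMD lowers it by 1.3 kcal/mol.

In toluene the conductor-like model lowers the barrier by 1.0 kcal/mol and SMD lowers it by 0.6 kcal/mol.

In the conductor-like model the barrier comes out 0.7 kcal/mol lower in acetonitrile than in toluene.

Charges are IAO charges.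

The labelled atoms are the ring carbon C5, the carbonyl carbon C7 and the azide nitrogens N3, N6 and N8, and at them C5-N3 forms, C5-C7 and N3-N6 break, C7-N3 rises to a double bond and N6-N8 becomes a triple bond.

Signs aside, the labelled atoms bear 0.44 e less charge at the transition state than at the reactant end of the path.

Take 100 steps computed alike whose labelled atoms bear over 0.10 e less charge, signs aside, at the transition state: acetonitrile in the conductor-like model lowers the barrier in 31 of them, leaves it about the same in 36 and raises it in 33; this step is among the 31 with the lower barrier; in SMD acetonitrile lowers this step's barrier. On the same geometries the more reliable ωB97M-V/def2-TZVP gives this step a gas-phase barrier of 31.2 kcal/mol.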